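The one bond to be made in `N#Cc1ccc(-c2cn[c:9]([N:8]=[N+:4]=[N-:6])[n:5]c2)cc1>>N#Cc1ccc(-c2cn[c:9]3[n:8][n:4][n:6][n:5]3c2)cc1` is N5-N6, and no bond has to be broken. C9-N8 gains double-bond character, and N4-N6 stays in place as a bond of the new ring. As drawn, from left to right, this step is an azide-tetrazole ring closure.

The reactant is a pyrimidine ring with two substituents, and a single molecule undergoes the step, so reactant and product are isomers. The azide group is attached through N8 to C9, the ring carbon that lies between the two ring nitrogens, of which N5 is one. Along the azide chain the atoms run N8, N4, N6: N4 carries the formal positive charge, and the terminal atom N6 carries the formal negative charge. The new bond joins the end of that chain to a ring nitrogen next to the carbon that bears the chain. The closure takes in C9, N8, N4, N6 and N5. In the reactant, N5 bears no substituent: its neighbours are C9 and a ring carbon carrying hydrogen. The other ring nitrogen has no label and has the same kinds of neighbour. Across the pyrimidine ring from C9 stands the ring carbon that bears a phenyl ring, and that phenyl ring carries a cyano group at its para position. This aryl-bearing carbon is separated from N5 by a single ring carbon, and neither the phenyl ring nor the cyano group is attached to an atom whose bonds change.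

The product is a bicycle with no formal charges drawn: a five-membered ring of one carbon and four nitrogens is fused to the six-membered ring. C9 and N5 are the two atoms shared by both rings. N5 now has three bonds within the ring system, to C9, to N6 and to the ring carbon carrying hydrogen. The phenyl ring and its cyano group stand in the product as they stood in the reactant.

Energies are electronic, at B3LYP-D3(BJ)/def2-SVP in the gas phase, counted from the minimum at the reactant end of the path; how far a bond has come means the share made of its change in Wiberg bond order between the path's two ends. 25.3 kcal/mol is the barrier, +7.2 kcal/mol the reaction energy. The saddle point has N5-N6 at 1.93 Å (bond order 0.48). The 382 steps of its class, computed alike, have a median of 36% for how far the forming bond has come at the saddle point, and eight of ten lie between 23% and 39%; here it is 40%: this step lies at the upper edge of that span, within a point of its end. Cut in two at their median reaction energy, +0.9 kcal/mol, these steps part so: the half with the lower reaction energies has its saddle points at a median of 25%, the other half at 38%: in this class the bonds have come less far at the saddle points of the steps with the lower reaction energies; this step is of the half with the higher reaction energies. Its class beside two others computed alike, in the order of their median reaction energies; each gives that median and the median of how far the bonds have come at the saddle points: a 1,3-dipolar cycloaddition of a nitrile imine to an alkyne, 149 steps: -107.9 kcal/mol, 15%; a [3,3]-sigmatropic rearrangement of an allylic cyanate or thiocyanate to an isocyanate or isothiocyanate, 162 steps: -29.8 kcal/mol, 38%; this step's class, 382 steps: +0.9 kcal/mol, 36%. In this step's class the bonds have come within 13 points of the class's median in eight of ten or more of the steps: so much to allow for on a next step of the class; less far the lower that next step's reaction energy. At the more reliable ωB97M-V/def2-TZVP the median reaction energy for this step's class would be about -5 kcal/mol in place of +0.9 kcal/mol, so over half of the steps counted for it are downhill, not uphill.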